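On the alkyne `C[C:1]#[C:3]c1ccc(Cl)cc1`, the two ends of the triple bond carry unlike groups: C1 bears a methyl group and C3 bears a para-chlorophenyl ring. Its partner `[CH2:2]=[N+:8]=[N-:9]` is a chain of three heavy atoms: the methylene carbon C2, the central nitrogen N8 with a formal positive charge, and the terminal nitrogen N9 with a formal negative charge. Either end of this chain can meet either end of the triple bond, and that gives a fork with two branches.

Path 1 is drawn as `[CH2:2]=[N+:8]=[N-:9].C[C:1]#[C:3]c1ccc(Cl)cc1>>C[C:1]1=[C:3](c2ccc(Cl)cc2)[N:9]=[N:8][CH2:2]1`. Here C2-C1 forms and N9-C3 forms. In the product `C[C:1]1=[C:3](c2ccc(Cl)cc2)[N:9]=[N:8][CH2:2]1`, C3 with its aryl ring is bonded to N9, and C1 with its methyl group is bonded to C2. Path 2 is drawn as `[CH2:2]=[N+:8]=[N-:9].C[C:1]#[C:3]c1ccc(Cl)cc1>>C[C:1]1=[C:3](c2ccc(Cl)cc2)[CH2:2][N:8]=[N:9]1`. Here C2-C3 forms and N9-C1 forms. In the product `C[C:1]1=[C:3](c2ccc(Cl)cc2)[CH2:2][N:8]=[N:9]1`, C1 with its methyl group is bonded to N9, and C3 with its aryl ring is bonded to C2. Each product holds a five-membered ring built from C1, C3, C2, N8 and N9, with a double bond between C1 and C3 where the alkyne had a triple bond. On both paths C2-N8 drops to a single bond.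

The forecaster reasoned that C2 would be the nucleophilic end of the chain. It reasoned that such a carbon should attack the methyl-bearing C1 because charge developing at C3 would then spread into the chlorophenyl ring. The forecaster thought that the chlorine on that ring would slightly strengthen this effect. Path 2 would place the developing charge on C1 beside a methyl group of weak effect. The forecaster expected that path 1 would have the lower barrier.

The setting, unless another is named: electronic energy, ωB97M-V/def2-TZVP//B3LYP-D3(BJ)/def2-SVP, the gas phase, with a barrier measured from the separated molecules. As to the two barriers, the blind forecast that path 1 would have the lower barrier does not hold: the barrier in electronic energy above the separated molecules at ωB97M-V/def2-TZVP//B3LYP-D3(BJ)/def2-SVP in the gas phase on path 2, 19.0 kcal/mol, and that on path 1, 19.2 kcal/mol, are about the same.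

The saddle points come next, and for them by bond order is meant the Wiberg bond order in the IAO basis, by charge the IAO charge, at B3LYP-D3(BJ)/def2-SVP. At each saddle point the reacting atoms form a ring of five atoms. The optimised structure of path 1 has lengths of 2.17 Å for C2-C1 and 2.48 Å for N9-C3 at the transition state of path 1. Path 2 has lengths of 2.25 Å for C2-C3 and 2.30 Å for N9-C1 at the transition state of path 2.

Set side by side, the barrier in electronic energy above the separated molecules at ωB97M-V/def2-TZVP//B3LYP-D3(BJ)/def2-SVP in the gas phase of path 1 and that of path 2 lie 0.2 kcal/mol apart, which counts as about the same. On that gap, path 2 and path 1 lie too close to name a winner.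

The two saddle points can now be compared one question at a time. On their position along the reaction path, the transition state is early in both paths. The charges are the next question, beginning with the methylene carbon. For that atom, the charge on C2 at the transition state of path 2, -0.28 e, and that at the transition state of path 1, -0.29 e, are about the same. At the terminal nitrogen, path 1 has N9 with a charge of -0.08 e at the transition state of path 1, and path 2 has N9 with a charge of -0.10 e at the transition state of path 2.

The two products can be compared as well: the reaction energy in electronic energy between the separate, relaxed molecules of the two sides at ωB97M-V/def2-TZVP//B3LYP-D3(BJ)/def2-SVP in the gas phase on path 2, -55.4 kcal/mol, and that on path 1, -55.1 kcal/mol, are about the same. Read at the level of the geometries, the barrier in electronic energy above the separated molecules at B3LYP-D3(BJ)/def2-SVP in the gas phase on path 2, 16.2 kcal/mol, and that on path 1, 15.7 kcal/mol, are about the same.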